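Look at the ends of the two molecules in `C/[CH:3]=[CH:2]/[CH:7]=[CH:4]/C#N.N#C[C:9]#[CH:5]>>C[C@H:3]1[CH:2]=[CH:7][C@@H:4](C#N)[CH:5]=[C:9]1C#N`: a methyl group sits on C3 and a cyano group on C4, the outer carbons of the diene, and on the alkyne a cyano group sits on C9 while C5 carries a hydrogen.

The step drawn here, read from left to right, is a Diels-Alder reaction with an alkyne as the dienophile.

What do you have on the left? The diene `C/[CH:3]=[CH:2]/[CH:7]=[CH:4]/C#N` has its four diene carbons in the order C3, C2, C7, C4, with double bonds at C3-C2 and C7-C4 and a single bond at C2-C7. The dienophile `[CH:5]#[C:9]C#N` has its triple bond at C9-C5. What stands on the right? You have one molecule, `C[C@H:3]1[CH:2]=[CH:7][C@@H:4](C#N)[CH:5]=[C:9]1C#N`, a six-membered ring of C3, C2, C7, C4, C5 and C9. Which bonds are new? There are two: C3-C9 joins the carbon with the methyl group to the alkyne carbon with the cyano group, and C4-C5 joins the diene carbon with the cyano group to the alkyne carbon with the hydrogen. And what is lost? C3-C2 drops to a single bond, C7-C4 drops to a single bond, and C2-C7 rises to a double bond. C9-C5, a triple bond on the left, is a double bond on the right. In the product, C3 and C4 are both drawn as stereocentres.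

The comparison is of electronic energies in the gas phase; the geometries come from B3LYP-D3(BJ)/def2-SVP and stay the same at both levels; by reaction energy is meant the difference between the separate, relaxed molecules of the two sides. The reaction energy of this step is -48.2 kcal/mol at B3LYP/def2-SVP, -56.6 kcal/mol at B3LYP-D3(BJ)/def2-SVP, a shift of -8.4 kcal/mol. For this class (121 counted steps), the shift has its median at -8.6 kcal/mol; -10.8 kcal/mol to -6.9 kcal/mol holds eight of ten; this step is among those counted and lies inside that span. For a further step of this class, its reaction energy at B3LYP/def2-SVP less 8.6 kcal/mol stands for the one at B3LYP-D3(BJ)/def2-SVP, with a margin of 2.2 kcal/mol, as far as that span reaches from the median; the margin is on the shift between the two levels alone, not on how accurate either level is. Worked on this step, -48.2 kcal/mol less 8.6 kcal/mol makes -56.8 kcal/mol; the value computed at B3LYP-D3(BJ)/def2-SVP is -56.6 kcal/mol, a gap of 0.2 kcal/mol, inside the margin.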